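Start with what sits around the reacting atoms. In `C[C@@H:2](c1cc(F)cc(F)c1)/[CH:3]=[CH:1]\[CH:9]=[CH2:7]` the carbon C2 carries four different things: a methyl group, a difluorophenyl ring, the hydrogen H2 and the chain that begins at C3. That chain runs from C3 to C1, on to C9 and ends at the unsubstituted methylene carbon C7. The fluorine atoms sit on the ring, away from the chain.

The hydrogen travels from one end of this chain to the other. H2-C2 breaks and H2-C7 forms. Along the chain, C2-C3 rises to a double bond, C3-C1 drops to a single bond, C1-C9 rises to a double bond and C9-C7 drops to a single bond. C7 ends as a methyl group, and C2 becomes an alkene carbon that still bears its methyl group and its aryl ring.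

The same bonds change on both paths, and the fork lies in the new alkene at C2. The ZZ-alkenes path gives `[CH3:7]/[CH:9]=[CH:1]\[CH:3]=[C:2](\C)c1cc(F)cc(F)c1`. The EZ-alkenes path gives `[CH3:7]/[CH:9]=[CH:1]\[CH:3]=[C:2](/C)c1cc(F)cc(F)c1`. The two products differ in which of the two groups on C2 stands on the same side of the new double bond as C1.

From the structures alone, the forecaster pictured a cyclic arrangement for the transfer of the hydrogen. It reasoned that one group on C2 would point into this arrangement and that the other would point out of it. The forecaster argued that the aryl group should take the outer place because of its size. It reasoned that an aryl group in the outer place could stay flat against the growing double bond and would keep its conjugation there. In the forecaster's view the EZ-alkenes path would put the aryl group outside and the methyl group inside. The forecaster expected that the EZ-alkenes path would have the lower barrier.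

A word on conventions: barriers are counted from the reactant at its lowest located minimum; unless something else is named they are given in electronic energy, in the gas phase, at ωB97M-V/def2-TZVP//B3LYP-D3(BJ)/def2-SVP. On the two barriers, the blind forecast that the EZ-alkenes path would have the lower barrier does not hold: the barrier in electronic energy above the reactant at its lowest located minimum at ωB97M-V/def2-TZVP//B3LYP-D3(BJ)/def2-SVP in the gas phase on the EZ-alkenes path, 37.1 kcal/mol, and that on the ZZ-alkenes path, 37.7 kcal/mol, are about the same.

For the gap itself, the barrier in electronic energy above the reactant at its lowest located minimum at ωB97M-V/def2-TZVP//B3LYP-D3(BJ)/def2-SVP in the gas phase of the ZZ-alkenes path and that of the EZ-alkenes path lie 0.6 kcal/mol apart, which counts as about the same. As the calculation has it, the EZ-alkenes path and the ZZ-alkenes path lie too close to name a winner.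

Next, the moving hydrogen at each saddle point. On the ZZ-alkenes path the optimised structure says that H2-C7 at the ZZ-alkenes transition state, 1.44 Å, and H2-C2, 1.45 Å, are about the same. On the EZ-alkenes path, H2-C7 at the EZ-alkenes transition state, 1.43 Å, and H2-C2, 1.43 Å, are about the same. To judge how far each bond has come, one convention is needed: bond orders are Wiberg bond orders in the IAO basis, at B3LYP-D3(BJ)/def2-SVP. By that count, at the ZZ-alkenes transition state, H2-C2 and H2-C7 are about equally far along, and at the EZ-alkenes transition state, H2-C2 and H2-C7 are about equally far along. As for the place of the saddle point along the way, the transition state is central in both paths. Setting one path beside the other, the two paths are about the same in the H2-C7 distance, the H2-C2 distance, the share of its change in bond order that H2-C7 has made and the share of its change in bond order that H2-C2 has made, all at the transition state.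

What does each product give back in energy? In the calculation, the reaction energy in electronic energy between the separate, relaxed molecules of the two sides at ωB97M-V/def2-TZVP//B3LYP-D3(BJ)/def2-SVP in the gas phase on the EZ-alkenes path, -4.7 kcal/mol, and that on the ZZ-alkenes path, -4.6 kcal/mol, are about the same.

A final check is the barrier taken at the level used for the geometries, where the barrier in electronic energy above the reactant at its lowest located minimum at B3LYP-D3(BJ)/def2-SVP in the gas phase on the EZ-alkenes path, 32.6 kcal/mol, and that on the ZZ-alkenes path, 33.4 kcal/mol, are about the same.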